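Four bonds change in `c1coc([Se:8]c2ncco2)n1.C[C:1](=[O:9])[O:3][OH:2]>>c1coc([Se:8](c2ncco2)=[O:2])n1.C[C:1]([OH:9])=[O:3]`: Se8-O2 and H2-O9 form, O2-H2 and O2-O3 break. As drawn, from left to right, this step is an oxidation of a selenide to the selenoxide by a peracid.

In `c1coc([Se:8]c2ncco2)n1`, Se8 is bonded to two ring carbons, each of them the carbon between the oxygen and the nitrogen of a five-membered ring. In `C[C:1](=[O:9])[O:3][OH:2]`, C1 carries a methyl group, the doubly bonded O9 and the singly bonded O3, and the chain runs on from O3 to O2 and then to H2. Se8 carries no oxygen on the left of the arrow and one oxygen, O2, in `[O:2]=[Se:8](c1ncco1)c1ncco1`. H2 is bonded to O2 on the left and to O9 on the right. On the way to `C[C:1](=[O:3])[OH:9]`, O3-C1 rises to a double bond and C1-O9 drops to a single bond.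

The saddle point of this step and the minima on both sides were optimised at B3LYP-D3(BJ)/def2-SVP, and every other level named here is a single point on those geometries. How high is the barrier at each level? What reaction energy comes with each level? And how far does each barrier stand from the one at the level of the geometry?

As the convention for what comes next, the setting, unless another is named: electronic energy, B3LYP-D3(BJ)/def2-SVP, the gas phase, with a barrier measured from the separated molecules. The calculation gives a barrier of 12.3 kcal/mol above the separated molecules, in electronic energy at B3LYP-D3(BJ)/def2-SVP in the gas phase. The first single point carries a barrier of 16.0 kcal/mol above the separated molecules, in electronic energy at B3LYP/def2-SVP//B3LYP-D3(BJ)/def2-SVP in the gas phase. The second returns a barrier of 16.0 kcal/mol above the separated molecules, in electronic energy at PBE0-D3(BJ)/def2-SVP//B3LYP-D3(BJ)/def2-SVP in the gas phase. The third yields a barrier of 23.5 kcal/mol above the separated molecules, in electronic energy at ωB97X-D/def2-SVP//B3LYP-D3(BJ)/def2-SVP in the gas phase. The fourth comes out with a barrier of 23.6 kcal/mol above the separated molecules, in electronic energy at ωB97M-V/def2-TZVP//B3LYP-D3(BJ)/def2-SVP in the gas phase.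

Now the other end of the path, where `O=[Se](c1ncco1)c1ncco1` and `CC(=O)O` stand against the two starting molecules. The level of the geometry assigns this pair a -13.5 kcal/mol reaction energy between the separate, relaxed molecules of the two sides, in electronic energy at B3LYP-D3(BJ)/def2-SVP in the gas phase. The first single point carries a -12.8 kcal/mol reaction energy between the separate, relaxed molecules of the two sides, in electronic energy at B3LYP/def2-SVP//B3LYP-D3(BJ)/def2-SVP in the gas phase. The second returns a -13.2 kcal/mol reaction energy between the separate, relaxed molecules of the two sides, in electronic energy at PBE0-D3(BJ)/def2-SVP//B3LYP-D3(BJ)/def2-SVP in the gas phase. The third yields a -13.6 kcal/mol reaction energy between the separate, relaxed molecules of the two sides, in electronic energy at ωB97X-D/def2-SVP//B3LYP-D3(BJ)/def2-SVP in the gas phase. The fourth comes out with a -19.1 kcal/mol reaction energy between the separate, relaxed molecules of the two sides, in electronic energy at ωB97M-V/def2-TZVP//B3LYP-D3(BJ)/def2-SVP in the gas phase.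

There remains the third question, taken in the same order of levels. For the first single point, in electronic energy in the gas phase, the change from B3LYP-D3(BJ)/def2-SVP to B3LYP/def2-SVP//B3LYP-D3(BJ)/def2-SVP raises the barrier, counted from the separated molecules, by 3.7 kcal/mol. For the second, in electronic energy in the gas phase, the change from B3LYP-D3(BJ)/def2-SVP to PBE0-D3(BJ)/def2-SVP//B3LYP-D3(BJ)/def2-SVP raises the barrier, counted from the separated molecules, by 3.7 kcal/mol. For the third, in electronic energy in the gas phase, the change from B3LYP-D3(BJ)/def2-SVP to ωB97X-D/def2-SVP//B3LYP-D3(BJ)/def2-SVP raises the barrier, counted from the separated molecules, by 11.2 kcal/mol. For the fourth, in electronic energy in the gas phase, the change from B3LYP-D3(BJ)/def2-SVP to ωB97M-V/def2-TZVP//B3LYP-D3(BJ)/def2-SVP raises the barrier, counted from the separated molecules, by 11.3 kcal/mol.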